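Let us put the molecule on the board and read it as drawn: `C[SiH2:8][CH2:2][C@H:1](c1ccoc1)[F:4]`. C1 carries a fluorine and a 3-furyl ring. C2 next to it is a methylene group, and it holds Si8, which bears a methyl group. We write the whole step as `C[SiH2:8][CH2:2][C@H:1](c1ccoc1)[F:4]>>C[SiH2:8][F:4].c1cc([CH:1]=[CH2:2])co1`. Si8-F4 forms, Si8-C2 breaks, C1-F4 breaks, and C2-C1 rises to a double bond. Now we draw the partner of this molecule, `C[SiH2:8][CH2:2][C@H:1]([F:4])c1ccc(C#N)cc1`. The one change is the group on C1, where a 4-cyanophenyl ring replaces the 3-furyl ring. We are therefore changing a group directly on an atom that loses a bond.

From these structures the forecaster reasoned that C1-F4 would lengthen before the silicon-fluorine interaction had developed. Positive charge should then build on C1. The forecaster argued that a ring on such a carbon would stabilise that charge by donating electrons and destabilise it by withdrawing them. The forecaster thought the 3-furyl ring would behave as a donor. The cyano group should pull density out of its ring and raise the transition state. Both rings would conjugate with the new double bond, and the forecaster judged that this would leave the difference in place. The 3-furyl member was expected to have the lower barrier, with a gap that would be clear and not marginal.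

Energies now enter, and unless the sentence names something else, read every energy as electronic energy at ωB97M-V/def2-TZVP on geometries from B3LYP-D3(BJ)/def2-SVP in the gas phase and every barrier as measured from the reactant at its lowest located minimum. The blind forecast that the 3-furyl member would have the lower barrier holds: the barrier in electronic energy above the reactant at its lowest located minimum at ωB97M-V/def2-TZVP//B3LYP-D3(BJ)/def2-SVP in the gas phase for the 4-cyanophenyl member, 34.1 kcal/mol, is higher than that for the 3-furyl member, 30.6 kcal/mol. On the size of the gap, the blind forecast of 4.0 kcal/mol for the gap by which the 3-furyl member would lie below the other, both barriers taken in electronic energy above the reactant at its lowest located minimum at ωB97M-V/def2-TZVP//B3LYP-D3(BJ)/def2-SVP in the gas phase, came out 0.5 kcal/mol too large, which counts as a hit. In the calculation, the barrier in electronic energy above the reactant at its lowest located minimum at ωB97M-V/def2-TZVP//B3LYP-D3(BJ)/def2-SVP in the gas phase of the 4-cyanophenyl member lies 3.5 kcal/mol above that of the 3-furyl member.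

Now we look at the two transition states, bond by bond. By bond order is meant the Wiberg bond order in the IAO basis, at B3LYP-D3(BJ)/def2-SVP. We begin with C1-F4, the bond on the carbon that carries the ring, and we set it against Si8-C2. At the transition state of the 3-furyl member, Si8-C2 is less advanced than C1-F4, and at the transition state of the 4-cyanophenyl member, C1-F4 is further along than Si8-C2. Then we turn to Si8-F4, the one bond that forms. At the transition state of the 3-furyl member, Si8-C2 is less advanced than Si8-F4. Side by side, the two members are about the same in the mean share of their change in bond order that the three forming and breaking bonds have made, the share of its change in bond order that Si8-F4 has made, the share of its change in bond order that Si8-C2 has made, the share of its change in bond order that C1-F4 has made and the synchronicity, all at the transition state.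

Where on the path does the saddle point sit? The transition state is central in both members. And where does the step end? The reaction energy in electronic energy between the separate, relaxed molecules of the two sides at ωB97M-V/def2-TZVP//B3LYP-D3(BJ)/def2-SVP in the gas phase for the 3-furyl member, -17.3 kcal/mol, and that for the 4-cyanophenyl member, -16.6 kcal/mol, are about the same. One comparison of the barriers remains for us to write up. The barrier in electronic energy above the reactant at its lowest located minimum at B3LYP-D3(BJ)/def2-SVP in the gas phase for the 4-cyanophenyl member, 35.4 kcal/mol, is higher than that for the 3-furyl member, 31.4 kcal/mol.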